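Which bonds are made and which are broken in `CO[C@@H:6]1[C:3](=O)[CH:8]=[C:7]1OC(F)(F)F>>CO/[CH:6]=[C:7](/OC(F)(F)F)[CH:8]=[C:3]=O`, and what becomes of C3-C6, C3-C8, C7-C6 and C8-C7?

The step drawn here, read from left to right, is an electrocyclic ring opening of a cyclobutenone to a vinylketene.

On the left stands `CO[C@@H:6]1[C:3](=O)[CH:8]=[C:7]1OC(F)(F)F`, a ring of four carbon atoms that holds a ketone and one carbon-carbon double bond. On the right stands `CO/[CH:6]=[C:7](\[CH:8]=[C:3]=O)OC(F)(F)F`, an open chain of four carbon atoms that ends in a ketene. C3-C6 breaks, and no new connection forms between atoms that were apart on the left. C8-C7, the double bond of the ring, drops to a single bond. C3-C8 rises to a double bond, and C7-C6 rises to a double bond as well. C3 is then the ketene carbon, with double bonds to C8 and to its oxygen. C6 carries the methoxy group and is a stereocentre on the left; on the right it is a doubly bonded carbon, with the stereocentre gone. C7 carries the trifluoromethoxy group. Across C7-C6 in the product, the drawing places the methoxy and trifluoromethoxy groups trans, which puts the methoxy group cis to C8.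

For both reaction energies the reactant side's energy is taken off the product side's: a difference between the reactant and the product, each at its lowest located minimum; throughout this class one molecule becomes another; everything here is at B3LYP-D3(BJ)/def2-SVP in the gas phase, the geometries and harmonic frequencies too. A correction of -1.4 kcal/mol leads from this step's reaction energy of -5.3 kcal/mol in electronic energy to -6.7 kcal/mol with zero-point energy. Every vibration keeps some energy even at absolute zero, its zero-point energy; as many molecules leave as entered, and what changes is how stiff the vibrations are. Over 14,077 computed steps of every class in which one molecule becomes another (up to 26 non-hydrogen atoms), the middle one of the corrections is 0.0 kcal/mol; four in five stay between -0.9 kcal/mol and +1.8 kcal/mol; without a class to go by, the estimate is the electronic reaction energy itself, give or take 1.8 kcal/mol. In this one class 919 steps are counted: median correction -1.0 kcal/mol, four fifths of them between -1.3 kcal/mol and -0.6 kcal/mol; the step told here stands under that range. Knowing the class sharpens the estimate: take 1.0 kcal/mol off the electronic reaction energy of a further step to reach the one with zero-point energy, margin 0.4 kcal/mol, as far as that range reaches from the median; neither margin says how accurate a reaction energy is at this level: each measures the spread of the correction. On this step the coarser rule adds nothing: -5.3 kcal/mol against -6.7 kcal/mol computed, 1.4 kcal/mol apart, inside the coarser rule's margin of 1.8 kcal/mol. By the class's rule the estimate is -5.3 kcal/mol less 1.0 kcal/mol, or -6.3 kcal/mol: a gap of 0.4 kcal/mol to the computed -6.7 kcal/mol, inside that rule's margin of 0.4 kcal/mol; the nearer estimate is the class's; a step beyond the end of the class's range that lies nearer the median can still lie inside the class's margin, which is that range's longer side.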